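Let us begin with what stands at the reacting atoms in the drawing: `[N-:1]=[N+:8]=[O:9].COc1ccccc1C[C:2]#[CH:3]>>COc1ccccc1C[c:2]1[o:9][n:8][n:1][cH:3]1`. As drawn, from left to right, this step is a 1,3-dipolar cycloaddition of nitrous oxide to an alkyne. What do you see on the alkyne? C3 carries a single hydrogen, and C2 carries a methylene group that links it to a benzene ring; that ring has a methoxy group on the carbon next to the link. And on the other partner? Nitrous oxide is a chain of three atoms, drawn with a formal negative charge on the end nitrogen N1, a formal positive charge on the central nitrogen N8, and an uncharged oxygen O9 at the far end. Which new bonds must you make? Two: O9-C2 forms at the alkyne carbon with the methylene group, and N1-C3 forms at the alkyne carbon with the hydrogen. What do you find in the product? A new five-membered ring of C2, O9, N8, N1 and C3, with C2 now bearing oxygen and the methylene group, and C3 bearing nitrogen and hydrogen.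

Both barriers are electronic energies in the gas phase, counted from the separated molecules, on geometries from B3LYP-D3(BJ)/def2-SVP. At B3LYP-D3(BJ)/def2-SVP this step's barrier is 21.7 kcal/mol, at B3LYP-D3(BJ)/def2-TZVP 24.7 kcal/mol: a move by +3.0 kcal/mol. Over 119 steps of the class, computed alike, that change has a median of +3.2 kcal/mol; its middle eight tenths run from +2.9 kcal/mol to +3.5 kcal/mol: this step lies inside that span. With the median of the class added, the barrier at B3LYP-D3(BJ)/def2-SVP met the one at B3LYP-D3(BJ)/def2-TZVP within 0.3 kcal/mol in eight of ten or more of the counted steps; the same sum and allowance serve for a next step computed alike. With nothing added this step's barriers at B3LYP-D3(BJ)/def2-SVP and at B3LYP-D3(BJ)/def2-TZVP lie 3.0 kcal/mol apart; adding the median gives 24.9 kcal/mol and leaves 0.2 kcal/mol: within the allowance. This step belongs to the 119 steps counted.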